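What can be trusted before any calculation? Only what the drawing shows, and the drawing of the reactant, `CO[C:9](=[CH2:2])[O:8][CH2:4]/[CH:1]=[CH:3]/C(C)C`, shows a good deal. C9 carries three groups: a double bond to the methylene end C2, a methoxy group and the oxygen O8. O8 is joined to C4, a methylene carbon, and C4 is joined to C1. C1 holds a double bond to C3, drawn trans, and C3 bears the isopropyl group. Beyond the atoms of the chain, only hydrogen sits on C2, C4 and C1.

Which bonds have to change? The two sides of `CO[C:9](=[CH2:2])[O:8][CH2:4]/[CH:1]=[CH:3]/C(C)C>>CO[C:9]([CH2:2][C@H:3](C(C)C)[CH:1]=[CH2:4])=[O:8]` answer that by inspection. C2-C3 forms and O8-C4 breaks. C9-O8 rises to a double bond, and so does C4-C1. C2-C9 drops to a single bond, and so does C1-C3. In the product, `[CH2:4]=[CH:1][C@H:3]([CH2:2][C:9](=[O:8])OC)C(C)C`, C3 holds the isopropyl group, C2 and C1.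

Is there a fork at all, if both routes make and break the same bonds? Two things have to be known here: what the routes share and how they differ. They share the reactant, the product and the list of bonds. They differ in the shape of the transition state. The six reacting atoms C2, C9, O8, C4, C1 and C3 form a ring at the transition state, a chair on one path and a boat on the other.

What can be expected from the structures alone, before any number? The forecaster reasoned that the methoxy group would contribute little to the choice of shape. The forecaster reasoned that a chair would keep the isopropyl group clear of the forming bond. In a boat that group should be pushed toward C2. The forecaster thought that the two halves of a boat would eclipse one another, while a chair would stay staggered. The forecaster judged that these two effects would add together in the boat. The forecaster expected that the chair path would have the lower barrier. It also guessed a figure for the gap between the two barriers.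

Unless something else is named, an energy here is an electronic energy at ωB97M-V/def2-TZVP on geometries from B3LYP-D3(BJ)/def2-SVP in the gas phase, and a barrier is counted from the reactant at its lowest located minimum. On the order of the two paths, the blind forecast that the chair path would have the lower barrier holds: the barrier in electronic energy above the reactant at its lowest located minimum at ωB97M-V/def2-TZVP//B3LYP-D3(BJ)/def2-SVP in the gas phase on the chair path, 24.1 kcal/mol, is lower than that on the boat path, 25.2 kcal/mol. The blind forecast of 4.0 kcal/mol for the gap by which the chair path would lie below the other, both barriers taken in electronic energy above the reactant at its lowest located minimum at ωB97M-V/def2-TZVP//B3LYP-D3(BJ)/def2-SVP in the gas phase, came out 2.9 kcal/mol too large.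

What remains is the gap itself, stated plainly. The barrier in electronic energy above the reactant at its lowest located minimum at ωB97M-V/def2-TZVP//B3LYP-D3(BJ)/def2-SVP in the gas phase of the boat path lies 1.1 kcal/mol above that of the chair path, and the chair path is favoured over the boat path, of the paths computed.

Each path joins the same two molecules, yet a sceptic still asks for the figure at the far end of each. The reaction energy in electronic energy between the separate, relaxed molecules of the two sides at ωB97M-V/def2-TZVP//B3LYP-D3(BJ)/def2-SVP in the gas phase on the chair path, -35.5 kcal/mol, and that on the boat path, -35.5 kcal/mol, are about the same.

What do the structures at the top of the two barriers look like? Two distances have to be known, those of the forming C2-C3 and the breaking O8-C4. The chair structure shows 2.51 Å for C2-C3 and 1.89 Å for O8-C4 at the chair transition state, and the boat structure shows 2.56 Å for C2-C3 and 1.90 Å for O8-C4 at the boat transition state. C2-C3 at the chair transition state, 2.51 Å, is shorter than that bond at the boat transition state, 2.56 Å.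

Distances leave a question open: how far has each bond come, measured against its own start and end? The bond orders are of Wiberg's kind, in the IAO basis, at B3LYP-D3(BJ)/def2-SVP. The transition state is early in both paths. And which of the two changing bonds has travelled further? At the chair transition state, O8-C4 is further along than C2-C3, and O8-C4 is further along than C2-C3 at the boat transition state. The two paths are about the same in the O8-C4 distance, the share of its change in bond order that C2-C3 has made and the share of its change in bond order that O8-C4 has made, all at the transition state.

A sceptic will want a second reading of both barriers. The barrier in electronic energy above the reactant at its lowest located minimum at B3LYP-D3(BJ)/def2-SVP in the gas phase on the chair path, 19.2 kcal/mol, and that on the boat path, 19.5 kcal/mol, are about the same.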